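Note to self, from the drawing `[CH:7]#[N+:9][S-:1].[CH2:2]=[O:8]>>[CH:7]1=[N:9][S:1][O:8][CH2:2]1`: C7 bears one hydrogen and stands at the end of the chain, bonded to N9, and C2 bears two hydrogens and is bonded to O8, so both reacting carbons carry hydrogen alone.

As drawn, from left to right, this step is a 1,3-dipolar cycloaddition of a nitrile sulfide to a carbonyl group. This way round is one of two ways in which these two partners could add; calculation alone does not settle which way such partners take in an experiment.

`[CH:7]#[N+:9][S-:1]` is a nitrile sulfide: C7 is triple-bonded to N9, N9 has the formal plus charge, and S1, bonded to N9, has the formal minus charge. `[CH2:2]=[O:8]` is formaldehyde, with C2 double-bonded to O8. Two bonds form: C7-C2 joins the two carbons, and S1-O8 joins sulfur to the carbonyl oxygen. C7-N9 drops to a double bond, and C2-O8 drops to a single bond. New in `[CH:7]1=[N:9][S:1][O:8][CH2:2]1` is a five-membered ring free of formal charges, in which S1 now bears O8 and C2 is a methylene carbon between C7 and O8.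

B3LYP-D3(BJ)/def2-SVP for energies, geometries and harmonic frequencies alike, ideal gases at 298.15 K and 1 atm each; in this class two molecules meet at the saddle point, and barriers count from the separated molecules. Three terms lead from the electronic barrier to the free energy of activation: zero-point energy, thermal enthalpy, and minus the temperature times the entropy, each as a change. This step has an electronic barrier of 9.6 kcal/mol; in free energy it stands at 21.5 kcal/mol: a correction of +11.9 kcal/mol. +11.1 kcal/mol is the entropy term by itself: where two molecules moved and turned freely, one unit does so at the saddle point, and the rest has become vibration. The median of the corrections over 52 counted steps of this class is +13.8 kcal/mol; between +12.3 kcal/mol and +15.1 kcal/mol lie four of five; the step told here lies under that range. An estimate for a further step of the class: its electronic barrier and 13.8 kcal/mol on top, give or take 1.5 kcal/mol; at least four counted steps in five bear that out. Here: 23.4 kcal/mol by the sum, 21.5 kcal/mol by the calculation: 1.9 kcal/mol apart, outside the margin.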